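A: The drawn reaction is `c1c2c(cccc2)ccc1C(=O)/[CH:3]=[CH:9]/c1occc1.[CH:5]1[CH:7]=[CH:8]C[CH:6]=1.c1(C(F)(F)F)cc(cc(NC(NC2CCCCC2)=S)c1)C(F)(F)F>>[C@H:8]12C[C@@H:6]([CH:5]=[CH:7]2)[C@H:9](c2occc2)[C@H:3]1C(=O)c1ccc2ccccc2c1.C(F)(c1cc(NC(=S)NC2CCCCC2)cc(C(F)(F)F)c1)(F)F`. C3 and C9 are the alkene carbons of the substrate. C3 stands next to the ketone carbon, and C9 carries the furan ring. C6 and C8 are the terminal carbons of the diene in the cyclopentadiene, and C5 and C7 are its inner carbons.

B: Which bonds change as drawn?

A: C9-C6 and C3-C8 are new bonds. C3-C9 turns into a single bond, as do C6-C5 and C7-C8, and C5-C7 becomes double. The aryl cyclohexyl thiourea stands unchanged on both sides.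

B: What class of step is this?

A: The reaction is a Diels-Alder reaction of an unsaturated carbonyl compound with a thiourea beside it.

B: What came from the blind forecast?

A: The forecaster was given the drawings, the changing bonds, the method and what was asked, but no number. The forecaster reasoned that the thiourea would bind the carbonyl oxygen and make C9 more electrophilic. It expected the carbonyl group to place the largest acceptor coefficient on C9, so C9-C6 should be the shorter bond at the transition state.

B: Would the furan ring on C9 disturb that?

A: The forecaster thought that the furan ring would moderate the unevenness without reversing it. It expected C3 to develop enolate-like character, and it reasoned that the thiourea would stabilise this.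

B: And the height of the barrier?

A: The forecaster argued that a very reactive and pre-organised diene would favour an easy step. It expected the disubstituted dienophile to push the other way, since its conjugation would be partly sacrificed. The forecaster thought that activation by the thiourea would bring the barrier down.

B: Now the calculation. What is it?

A: The neural network potential OrbMol v2 produced both geometries and energies. The potential was built to copy ωB97M-V with def2-TZVPD. Geometries and energies both carry a correction from a small network taught on related steps at the potential's target DFT level. Barriers are counted from the starting minimum, as gas-phase electronic energy; in that minimum the molecules form a single complex.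

B: How high does the step come out?

A: This step has an activation barrier of 18.5 kcal/mol. The blind guess of 15.0 kcal/mol for the barrier lies 3.5 kcal/mol under the calculated value. Just one starting arrangement and conformer of the partners was followed.

B: And the product side?

A: The calculation shows a reaction energy of -18.4 kcal/mol from start to end of the path, the products staying together as one complex. Its two new bonds show a C9-C6 length of 1.57 Å at the path's end and C3-C8 measuring 1.57 Å at the path's end.

B: Now the bonds at the saddle point.

A: GFN2-xTB provided the Wiberg bond orders. The alkene carbons show a C3-C9 bond order of 1.37 in the transition state. The diene carbons carry a C6-C5 bond order of 1.41, a C5-C7 bond order of 1.40 and a C7-C8 bond order of 1.50. The two forming bonds have a C9-C6 bond order of 0.39 and a C3-C8 bond order of 0.23.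

B: What are their lengths?

A: The optimised structure shows C9-C6 at 2.06 Å in the transition structure. The forecast of 2.10 Å for C9-C6 is 0.04 Å longer than the calculated value.

B: And the other forming bond?

A: That structure has a C3-C8 length of 2.37 Å at the transition state. The guess of 2.50 Å for C3-C8 is 0.13 Å longer than the calculated value. Not drawn is a hydrogen bond at all three points, from a hydrogen on nitrogen of the aryl cyclohexyl thiourea to a carbonyl oxygen.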